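What does the step `[H]/N=[C:5]1\[C-:2](O)[C@@H:6](O)[NH2+:8]1>>[H]/N=[C:5](\[C:2](O)=[CH:6]/O)[NH2:8]` do to the bonds of its ring, and what does the calculation give for its barrier?

As drawn, C2 bears a hydroxyl group and a formal negative charge, C6 next to it bears a hydroxyl group and one hydrogen, N8 bears two hydrogens and a formal positive charge, and C5 bears an imino group. In this step, as in every member of its class, a carbon-nitrogen bond breaks and a carbon-carbon single bond becomes a double bond; the members are steps that start from one molecule, all from a public data set and recomputed here. The sorting looks at the changing bonds and at which of them share an atom, at nothing beyond in the molecule; the members hold up to 10 non-hydrogen atoms.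

The reactant `[H]/N=[C:5]1/[NH2+:8][C@H:6](O)[C-:2]1O` is one molecule with a four-membered ring, made up of C5, C2, C6 and N8. Its two formal charges stand across that ring from each other, on C2 and N8, and the molecule as a whole is neutral. C6 is its one stereocentre. The carbon-nitrogen bond at stake is N8-C6, which joins the positively charged nitrogen to the carbon with the hydroxyl group and the hydrogen. N8-C6 breaks, and C2-C6 rises to a double bond. At the saddle point the reacting atoms form a ring of four atoms. The product `[H]/N=[C:5]([NH2:8])\[C:2](O)=[CH:6]/O` is an open chain with no ring and no formal charge. New in it are the double bond C2-C6, with a hydroxyl group on each of its two carbons, and an amino group at N8, bonded to C5 beside the imino group.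

Both barriers count from the minimum at the reactant end of the path, at B3LYP-D3(BJ)/def2-SVP in the gas phase, with geometries and harmonic frequencies of that level; in this class one molecule passes through the saddle point. To the electronic barrier is added the change in zero-point energy, the energy that a molecule's vibrations keep even at absolute zero. This step's barrier: 12.1 kcal/mol in electronic energy, 11.0 kcal/mol with zero-point energy; the correction is -1.1 kcal/mol. In the 74 steps counted for this class the median correction is -1.1 kcal/mol, four in five from -1.4 kcal/mol to -0.7 kcal/mol; this step's correction lies inside that range. With 1.1 kcal/mol taken off, the electronic barrier met the barrier with zero-point energy within 0.4 kcal/mol in at least four of five counted steps; the same serves for a further step of the class. For this step the median correction gives 11.0 kcal/mol, the computed barrier 11.0 kcal/mol: a gap of 0.0 kcal/mol, inside the margin.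

How often such an estimate holds was counted on some computed cases of the class; for further cases it may hold less often.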